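Question: in the step `CO[B:2](OC)[CH2:3][C:7](c1cccc(F)c1)=[O:1]>>CO[B:2](OC)[O:1][C:7](c1cccc(F)c1)=[CH2:3]`, which bonds change, where does the transition state lie, and how high is the barrier?

The answer starts at the reactant end of the path, with `CO[B:2](OC)[CH2:3][C:7](c1cccc(F)c1)=[O:1]`. Here B2 carries two methoxy groups and one bond to carbon, the bond to the methylene carbon C3. C3 is bonded to the carbonyl carbon C7, C7 is double-bonded to O1, and C7 also carries a benzene ring with one fluorine on it. B2 stands at one end of the chain B2, C3, C7, O1, and O1 at the other; as drawn, B2 and O1 share no bond.

As drawn, from left to right, this step is a 1,3-shift of boron from carbon to oxygen in an alpha-boryl ketone.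

The product end is `CO[B:2](OC)[O:1][C:7](c1cccc(F)c1)=[CH2:3]`: B2 has three oxygen neighbours, the two methoxy oxygens and O1, and C3 is a methylene end joined to C7 by a double bond. Reading the two drawings side by side gives the changes. B2-O1 forms and B2-C3 breaks. C7-O1 drops to a single bond, and C3-C7 rises to a double bond. The methoxy groups, the ring and the fluorine are drawn alike in both structures.

What is open is the height of the pass between these two structures, its place on the path, and the state of B2-O1 and B2-C3 there.

The setting, unless another is named: electronic energy, B3LYP-D3(BJ)/def2-SVP, the gas phase, with a barrier measured from the minimum at the reactant end of the path. The bond orders are of Wiberg's kind, in the IAO basis. The path runs in one stage.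

Take B2 and its two partners, O1 and C3. How long are B2-O1 and B2-C3 at the opening of the stretch in which they change? 1% into the stretch of the path in which the bonds change, the electronic energy at B3LYP-D3(BJ)/def2-SVP in the gas phase stands at 7.6 kcal/mol above the minimum at the reactant end of the path; B2-O1 is 2.32 Å long (bond order 0.08), B2-C3 is 1.61 Å long (0.90).

How high is the barrier? The calculation gives a barrier of 25.4 kcal/mol at B3LYP-D3(BJ)/def2-SVP in the gas phase, in electronic energy, above the minimum at the reactant end of the path. Beside it stands a barrier of 23.9 kcal/mol at ωB97M-V/def2-TZVP//B3LYP-D3(BJ)/def2-SVP in the gas phase, in electronic energy, above the minimum at the reactant end of the path.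

Where does the transition state lie? The transition state is reached at 54% of the stretch of the path in which the bonds change. Judged by how far the bond changes have come at the transition state, 52% on average (under 40% early, over 60% late), the transition state is central; the per cent of the stretch says where it lies on the way, which is another measure.

How do B2-O1 and B2-C3 stand at that saddle point? 54% into the stretch of the path in which the bonds change, the electronic energy at B3LYP-D3(BJ)/def2-SVP in the gas phase stands at 25.4 kcal/mol above the minimum at the reactant end of the path; B2-O1 is 1.60 Å long (bond order 0.62), B2-C3 is 1.86 Å long (0.54).

From the point at 54% of that stretch the energy has 34.5 kcal/mol yet to fall to the minimum at the product end of the path. The calculation finds a reaction energy of -9.1 kcal/mol at B3LYP-D3(BJ)/def2-SVP in the gas phase, in electronic energy, between the minima at the two ends of the path.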